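A: Start with what the forecaster could see: the drawn structures, the bonds that change, the method and the medium. It saw no energy, no length and no bond order from the calculation.

B: And the structures themselves?

A: The reactant `O=[C:8]1O[CH2:2][CH:7](O)[O:1]1` is a five-membered ring. The carbonyl carbon C8 carries two ring oxygens, one of them O1. O1 is joined to C7, which bears a hydroxyl group, and C7 is joined to the methylene carbon C2. The products are `O[CH:7]=[O:1]` and the three-membered ring `O=[C:8]1O[CH2:2]1`.

B: Then the bookkeeping is short. C7-C2 breaks, C8-O1 breaks, and C2-C8 forms. C7-O1 rises to a double bond.

A: Yes, and the reacting atoms C2, C7, O1 and C8 make a ring of four atoms at the transition state.

B: How did the forecaster get from that to a barrier?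

A: The forecaster reasoned that the departing fragment would be helped by the hydroxyl group on C7 and by the emerging double bond to O1. It thought the forming side would be the unfavourable part, since C2 would have to swing over to C8 while C8 was still bound to O1 and to the other ring oxygen. The forecaster argued that a carbonyl carbon should resist taking up a migrating alkyl group when no driving force is at hand, and it expected the small-ring product to offer none. The forecaster concluded that the barrier should be high.

B: And the geometry of the saddle point?

A: The forecaster reasoned that an energetically costly step should have a transition state looking like the products. It expected C2-C8 to be already fairly short and C7-C2 to be stretched a good way. The forecaster judged that the transition state would be late.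

B: Now the calculation. Take the new bond to begin with.

A: The optimised saddle point has C2-C8 measuring 1.75 Å at the transition state, against C2-C8 measuring 1.45 Å at the product end of the path. The blind forecast of 1.95 Å for C2-C8 at the transition state was 0.20 Å too long.

B: What about the carbon-carbon bond that is given up?

A: It starts with C7-C2 measuring 1.53 Å at the reactant end of the path, and the saddle point shows C7-C2 measuring 2.33 Å at the transition state. On that distance, the forecast of 2.15 Å for C7-C2 was 0.18 Å too short.

B: The third bond had no number attached to it by the forecaster. Where does it stand?

A: The computed structures have C8-O1 measuring 1.37 Å at the reactant end of the path and C8-O1 measuring 1.67 Å at the transition state.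

B: Lengths alone do not tell me how far each bond has come. Which measure do you use?

A: A word on definitions: charges are IAO charges and bond orders are Wiberg bond orders in the IAO basis, at B3LYP-D3(BJ)/def2-SVP. By that measure, C2-C8 has covered 49% of the way to its product bond order at the transition state, and C8-O1 has covered 50% of the way to its product bond order.

B: And C7-C2?

A: C7-C2 has covered 76% of the way to its product bond order. Over the set, the three forming and breaking bonds have made 58% of their change in bond order on average.

B: Do the charges move along with that?

A: On the methylene carbon the calculation finds C2 with a charge of -0.06 e at the reactant end of the path and C2 with a charge of -0.28 e at the transition state. For its former partner it has C7 with a charge of 0.26 e at the reactant end of the path and C7 with a charge of 0.40 e at the transition state.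

B: So where on the path does the saddle point sit?

A: As to its position, the blind forecast that the transition state would be late does not hold: this is a central transition state.

B: That leaves the energies. Under which convention?

A: For everything that follows, the level is ωB97M-V/def2-TZVP//B3LYP-D3(BJ)/def2-SVP in the gas phase and the energies are given in electronic energy, unless something else is named; a barrier is counted from the minimum at the reactant end of the path. The two ends of the path are separated by a reaction energy in electronic energy between the minima at the two ends of the path at ωB97M-V/def2-TZVP//B3LYP-D3(BJ)/def2-SVP in the gas phase that comes to 37.9 kcal/mol.

B: And the height of the saddle point?

A: The fragmentation has a barrier in electronic energy above the minimum at the reactant end of the path at ωB97M-V/def2-TZVP//B3LYP-D3(BJ)/def2-SVP in the gas phase that comes to 96.4 kcal/mol.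

B: Set against what was committed to beforehand?

A: For this height, the blind forecast of 70.0 kcal/mol for the barrier in electronic energy above the minimum at the reactant end of the path at ωB97M-V/def2-TZVP//B3LYP-D3(BJ)/def2-SVP in the gas phase was 26.4 kcal/mol too low.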